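Question: for the rearrangement `C/[CH:3]=[CH:9]\[CH2:5][O:4]/[CH:7]=[CH:2]/C1OCCO1>>C[C@@H:3]([CH:9]=[CH2:5])[C@@H:2](C1OCCO1)[CH:7]=[O:4]`, say which bonds change, where on the path the transition state lies, how high the barrier is, and in what sequence the two sigma bonds change.

Answer. The bonds change within a ring of six reacting atoms, and the calculation finds this ring in a boat shape at the transition state. Going round it, the atoms are C2, C7, O4, C5, C9 and C3. In the reactant `C/[CH:3]=[CH:9]\[CH2:5][O:4]/[CH:7]=[CH:2]/C1OCCO1` five of the six links of this ring are already bonds: the double bond C2-C7, the single bond C7-O4, the single bond O4-C5, the single bond C5-C9 and the double bond C9-C3. The two ends, C2 and C3, are unbonded. C2 carries the dioxolane ring, a ring of five atoms as drawn, and C3 carries a methyl group.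

The product `C[C@@H:3]([CH:9]=[CH2:5])[C@@H:2](C1OCCO1)[CH:7]=[O:4]` tells what has to happen. C2-C3 forms. O4-C5 breaks. C7-O4 rises to a double bond and gives the aldehyde group. C5-C9 rises to a double bond and gives the vinyl group. C2-C7 drops to a single bond, and C9-C3 drops to a single bond. C2 and C3 both end as stereocentres.

Three questions stay open. Where does the transition state lie on the path? How high is it? Do the forming and the breaking sigma bond change together or one after the other?

Two conventions come in here. For how far a bond has come, bond orders are Wiberg bond orders in the IAO basis. For the heights, energies are given in electronic energy at B3LYP-D3(BJ)/def2-SVP in the gas phase, unless something else is named, and a barrier is counted from the minimum at the reactant end of the path.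

Now walk the path from the reactant end, with an eye on the ether bond O4-C5 and on the gap between C2 and C3. The computed path shows that 24% into the stretch of the path in which the bonds change, the electronic energy at B3LYP-D3(BJ)/def2-SVP in the gas phase stands at 28.5 kcal/mol above the minimum at the reactant end of the path; C2-C3 is 2.61 Å long (bond order 0.11), O4-C5 is 1.83 Å long (0.57).

The next thing to look for is the top of the profile. In the calculation, the transition state lies at 38% of the stretch of the path in which the bonds change. The climb to it comes out as a barrier of 30.7 kcal/mol in electronic energy above the minimum at the reactant end of the path at B3LYP-D3(BJ)/def2-SVP in the gas phase. A single-point energy on the same geometries yields a barrier of 37.1 kcal/mol in electronic energy above the minimum at the reactant end of the path at ωB97M-V/def2-TZVP//B3LYP-D3(BJ)/def2-SVP in the gas phase.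

That leaves the sequence of the two sigma bonds, which can be read from where each one passes its midpoint. On the computed path O4-C5 is half changed at 31% of the stretch of the path in which the bonds change, while C2-C3 is half changed at 58% of that stretch. As for the sequence itself, along the path O4-C5 changes before C2-C3.

What remains is the product end of the stretch, where the same two distances are to be looked at again. There, 99% into the stretch of the path in which the bonds change, the electronic energy at B3LYP-D3(BJ)/def2-SVP in the gas phase stands at 0.0 kcal/mol above the minimum at the reactant end of the path; C2-C3 is 1.67 Å long (bond order 0.89), O4-C5 is 2.53 Å long (0.02).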